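`COc1cccc([C@H:6]([CH:2]=[CH2:4])[S:3][C:8]#[N:1])c1>>COc1cccc(/[CH:6]=[CH:2]/[CH2:4][N:1]=[C:8]=[S:3])c1`

`C1CCC([C@@H:6]([CH:2]=[CH2:4])[S:3][C:8]#[N:1])C1>>C1CCC(/[CH:6]=[CH:2]/[CH2:4][N:1]=[C:8]=[S:3])C1`

The two reactions drawn here belong to one class: read from left to right, each is a [3,3]-sigmatropic rearrangement of an allylic cyanate or thiocyanate to an isocyanate or isothiocyanate.

What stays the same in both reactions is the reacting chain of six atoms. C4 and C2 make up a terminal vinyl group, joined by a double bond; C2 is attached to C6, C6 carries S3, and S3 carries the thiocyanate carbon C8, which is triple-bonded to N1. In the 3-methoxyphenyl member and the cyclopentyl member alike, N1-C4 forms and S3-C6 breaks, and these reacting atoms form a ring of six atoms at the transition state. C2-C4 drops to a single bond, while C6-C2 and C8-S3 each rise to a double bond. N1-C8, a triple bond in the reactant, is a double bond in the product. The one group that is changed sits directly on C6, an atom that loses a bond. There, the 3-methoxyphenyl member carries a benzene ring with a methoxy group at its meta position, and the cyclopentyl member carries a saturated ring of five carbons. Each product is an isothiocyanate: the methylene carbon C4 bears the nitrogen end, and the changed group stands on the alkene carbon C6, in a trans double bond.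

Gaps of 1.0 kcal/mol or less are left uncalled; every barrier below is an electronic energy in the gas phase; no structure is optimised anew for either level: the geometries are those of B3LYP-D3(BJ)/def2-SVP; both members' barriers are counted from the reactant at its lowest located minimum. The barriers at B3LYP-D3(BJ)/def2-SVP are 12.3 kcal/mol for the 3-methoxyphenyl member and 16.3 kcal/mol for the cyclopentyl member, a gap of 4.0 kcal/mol with the 3-methoxyphenyl member as the lower. At ωB97M-V/def2-TZVP, the 3-methoxyphenyl member has a barrier of 22.8 kcal/mol and the cyclopentyl member one of 24.8 kcal/mol; between the two lies a gap of 2.0 kcal/mol, the 3-methoxyphenyl member being the lower. From B3LYP-D3(BJ)/def2-SVP to ωB97M-V/def2-TZVP the 3-methoxyphenyl member's barrier moves by +10.5 kcal/mol and the cyclopentyl member's by +8.5 kcal/mol; the gap, the cyclopentyl member's barrier less the 3-methoxyphenyl member's, goes from +4.0 kcal/mol to +2.0 kcal/mol: a move of 2.0 kcal/mol. Taking the counted pairs of the class together, 206 pairs of 148 reactions, by size, the median move is 5.0 kcal/mol for a barrier and 0.7 kcal/mol for a gap, and eight gaps of ten move by 1.5 kcal/mol or less; the order that is called at B3LYP-D3(BJ)/def2-SVP, in 141 pairs, stands at ωB97M-V/def2-TZVP in 126, is turned round in none and is too close to call in 15; this pair is one of those counted. If a further pair of this class is in question, the gap at ωB97M-V/def2-TZVP is usually found within 1.5 kcal/mol of the gap at B3LYP-D3(BJ)/def2-SVP; a single barrier is another matter: its median move, 5.0 kcal/mol, is at least twice the gap's, 0.7 kcal/mol; how true either level is lies outside these numbers. This pair's gap moves by 2.0 kcal/mol, beyond the 1.5 kcal/mol that eight of ten keep; the pair's order holds: the 3-methoxyphenyl member has the lower barrier at B3LYP-D3(BJ)/def2-SVP and at ωB97M-V/def2-TZVP.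

How often such an estimate holds was counted on some computed cases of the class; for further cases it may hold less often.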